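Two bonds have to form in `C[C:3](C)=[C:4]=O.O=[C:9]=[CH:2]C(F)(F)F>>C[C:3]1(C)[C:4](=O)[C@@H:2](C(F)(F)F)[C:9]1=O`: C3-C9 and C4-C2. C3-C4 drops to a single bond, and C2-C9 drops to a single bond as well. Nothing else in the drawing changes its connections.

As drawn, from left to right, this step is a [2+2] cycloaddition of two ketenes to a cyclobutane-1,3-dione.

What does the new ring look like? Reading around it gives C3, C4, C2, C9 and back to C3, a ring of four carbons. C3 carries the two methyl groups. C2 carries the trifluoromethyl group and a hydrogen. C4 and C9 each keep their oxygen, so each ring carbon with an oxygen stands between the two others.

On which structures do the energies rest? The saddle point and the minima on both sides were optimised at B3LYP-D3(BJ)/def2-SVP. Every other level named below is a single point on those structures.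

That leaves the open questions. How high is the barrier to this step, how far does the number differ from level to level, and what happens to the reaction energy? Energies are given in electronic energy at B3LYP-D3(BJ)/def2-SVP in the gas phase, unless something else is named, and a barrier is counted from the separated molecules.

How far do the other levels shift the barrier? Taking one change of basis set to begin with, going from B3LYP-D3(BJ)/def2-SVP to B3LYP-D3(BJ)/6-31G(d)//B3LYP-D3(BJ)/def2-SVP, in electronic energy in the gas phase, moves the barrier, counted from the separated molecules, by 0.5 kcal/mol, which counts as about the same. The next level carries another basis set. Here, going from B3LYP-D3(BJ)/def2-SVP to B3LYP-D3(BJ)/def2-TZVP//B3LYP-D3(BJ)/def2-SVP, in electronic energy in the gas phase, raises the barrier, counted from the separated molecules, by 3.1 kcal/mol. The remaining level carries another functional as well. For this one, going from B3LYP-D3(BJ)/def2-SVP to M06-2X/6-31G(d)//B3LYP-D3(BJ)/def2-SVP, in electronic energy in the gas phase, raises the barrier, counted from the separated molecules, by 1.9 kcal/mol.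

What, then, are the barriers themselves? On these structures, keeping the structures of the saddle point and of the minima on both sides as B3LYP-D3(BJ)/def2-SVP gave them, the barrier in electronic energy above the separated molecules in the gas phase is 9.1 kcal/mol at B3LYP-D3(BJ)/def2-SVP, 8.6 kcal/mol at B3LYP-D3(BJ)/6-31G(d), 12.1 kcal/mol at B3LYP-D3(BJ)/def2-TZVP and 11.0 kcal/mol at M06-2X/6-31G(d).

Now the reaction energy, between the two separate reactants and the ring. The calculation arrives at a reaction energy of -29.9 kcal/mol in electronic energy between the separate, relaxed molecules of the two sides at B3LYP-D3(BJ)/def2-SVP in the gas phase. Beside it stands a reaction energy of -31.1 kcal/mol in electronic energy between the separate, relaxed molecules of the two sides at B3LYP-D3(BJ)/6-31G(d)//B3LYP-D3(BJ)/def2-SVP in the gas phase. Then comes a reaction energy of -21.9 kcal/mol in electronic energy between the separate, relaxed molecules of the two sides at B3LYP-D3(BJ)/def2-TZVP//B3LYP-D3(BJ)/def2-SVP in the gas phase. The last entry is a reaction energy of -33.1 kcal/mol in electronic energy between the separate, relaxed molecules of the two sides at M06-2X/6-31G(d)//B3LYP-D3(BJ)/def2-SVP in the gas phase. Outside that comparison, ωB97M-V/def2-TZVP, which benchmarks usually find more accurate, gives this step a reaction energy of -29.1 kcal/mol on the same geometries.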